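`C/[N:1]=[CH:2]/[C:9](C(F)(F)F)=[C:7](C)[CH3:6]>>C[NH:1]/[CH:2]=[C:9](/C(F)(F)F)[C:7](C)=[CH2:6]`

`C/[N:1]=[CH:2]/[C:9](C1CCC1)=[C:7](C)[CH3:6]>>C[NH:1]/[CH:2]=[C:9](/C1CCC1)[C:7](C)=[CH2:6]`

Taken from left to right as drawn, the one reaction is a [1,5] sigmatropic shift of hydrogen from a methyl group, cis to the imine carbon and facing the lone pair of nitrogen, to the nitrogen of a 1-azadiene, giving a dienamine and so is the other.

The trifluoromethyl member and the cyclobutyl member share one chain of atoms, N1, C2, C9, C7 and C6, with a methyl group on N1 and another on C7. The left-hand side of each is an azadiene that carries H6 on the methyl carbon C6. The right-hand side of each is a dienamine that carries the former H6 on N1, and C6 is now a methylene end. In both reactions the N-H bond H6-N1 forms and H6-C6 is lost. C6-C7 rises to a double bond, and so does C9-C2. C7-C9 drops to a single bond, and so does C2-N1. The one group that is changed stands on C9: the trifluoromethyl member has a trifluoromethyl group there, and the cyclobutyl member has a cyclobutyl group, joined through a ring carbon. On both sides of each reaction the group sits directly on C9, an atom whose bonds to C2 and C7 both change. Along the chain, C9 lies two bonds from N1 and two bonds from C6, the atoms that hold H6 on the two sides.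

Right-hand side less left-hand side, taken between the reactant and the product, each at its lowest located minimum: that is either member's reaction energy; reactants and products keep the structures optimised at B3LYP-D3(BJ)/def2-SVP, at whichever level their energy is computed; two reaction energies within 1.0 kcal/mol of each other are too close to call; otherwise the more negative one is named as the lower; neither the kind of energy nor the medium changes: each number is an electronic reaction energy in the gas phase.

At B3LYP-D3(BJ)/def2-SVP, -2.2 kcal/mol is computed as the reaction energy of the trifluoromethyl member, 1.5 kcal/mol as that of the cyclobutyl member: the trifluoromethyl member is lower in reaction energy by 3.7 kcal/mol.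

The trifluoromethyl member has a reaction energy of -2.2 kcal/mol at B3LYP-D3(BJ)/def2-TZVP, the cyclobutyl member one of 1.4 kcal/mol, so that the trifluoromethyl member lies 3.6 kcal/mol lower.

On paper, the cyclobutyl member's reaction forwards and the trifluoromethyl member's backwards add up to an exchange, whose energy is the cyclobutyl member's reaction energy less the trifluoromethyl member's.

Putting B3LYP-D3(BJ)/def2-TZVP in place of B3LYP-D3(BJ)/def2-SVP shifts the trifluoromethyl member's reaction energy by 0.0 kcal/mol and the cyclobutyl member's by -0.1 kcal/mol; the difference was +3.7 kcal/mol and becomes +3.6 kcal/mol: a change of 0.1 kcal/mol.

From 46 reactions of this class 57 pairs were formed and counted: 0.2 kcal/mol is the median size of a difference's change, 0.3 kcal/mol that of a reaction energy's shift; in eight pairs out of ten the change is 0.8 kcal/mol or less; a lower member is named at B3LYP-D3(BJ)/def2-SVP in 50 pairs; at B3LYP-D3(BJ)/def2-TZVP that member stays lower in 46, gives way in none, and the call is too close in 4; this pair was itself counted.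

For a pair of the class that was not counted, the difference at B3LYP-D3(BJ)/def2-SVP is kept as the estimate at B3LYP-D3(BJ)/def2-TZVP, with 0.8 kcal/mol either way covering eight cases out of ten; of the 50 ranked pairs the ranking survives in 46; one reaction energy alone shifts by 0.3 kcal/mol in the median, more than the 0.2 kcal/mol of a difference but short of double; what is measured is the change of level, not the error of either level.

Carried over unchanged, this pair's difference would be off by 0.1 kcal/mol, within the 0.8 kcal/mol allowed; the ranking is the same both times: the trifluoromethyl member lies lower at B3LYP-D3(BJ)/def2-SVP and at B3LYP-D3(BJ)/def2-TZVP.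

How often such an estimate holds was counted on some computed cases of the class; for further cases it may hold less often.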